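How do the atoms of this sulfine and this alkene join up, and what margin belongs on the barrier of the step?

Good question; read the groups off the drawing first, in `CC(C)/[CH:9]=[S+:5]/[O-:6].C/[CH:4]=[CH:2]/C>>CC(C)[C@@H:9]1[S:5][O:6][C@@H:2](C)[C@@H:4]1C`: C9 of the sulfine carries an isopropyl group and a hydrogen, and C4 and C2 of the alkene each carry a methyl group and a hydrogen.

The step drawn here, read from left to right, is a 1,3-dipolar cycloaddition of a sulfine (a thiocarbonyl oxide) to an alkene. This sulfine has two forms, and this step starts from the one with the larger group on carbon across from the oxygen; its barrier and reaction energy count from that form alone.

Now the atoms. In the sulfine, C9 is double-bonded to S5, S5 bears a positive formal charge, and O6, singly bonded to S5, bears a negative formal charge. In the alkene, C4 and C2 share the double bond. Two bonds form: C9-C4 joins the isopropyl-bearing carbon to one alkene carbon, and O6-C2 joins the oxygen to the other. C9-S5 drops to a single bond, and C4-C2 drops to a single bond. The product has neither formal charge. It is a saturated five-membered ring that runs C9, S5, O6, C2, C4, with sulfur and oxygen as neighbours. C9, C4 and C2 are drawn as stereocentres.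

Every structure stays as optimised in the gas phase; a solvent model changes the energy alone; each barrier stands above the separated molecules; the level is B3LYP-D3(BJ)/def2-SVP throughout, and the kind of energy is electronic. For this step a barrier of 8.7 kcal/mol in the gas phase stands beside one of 10.5 kcal/mol in a conductor-like polarizable continuum model of acetonitrile; the shift with the change of medium is +1.8 kcal/mol. Among the steps counted for the class, 492 in all, a median shift of +2.5 kcal/mol is found, and a span of +1.2 kcal/mol to +3.6 kcal/mol for eight of ten; this step is one of the counted; it lies within that span. Should a further step of the class come up, the class's rule gives that step's barrier in the conductor-like model of acetonitrile as the one in the gas phase plus 2.5 kcal/mol, in most cases within 1.3 kcal/mol (so far does the span reach from its median); the margin speaks of the shift alone and leaves open whether the continuum model is right; more than half of the median shift is margin here (1.3 kcal/mol of 2.5 kcal/mol): the direction carries to a further step, the size much less so. This step's barrier by the rule is 8.7 kcal/mol plus 2.5 kcal/mol, which is 11.2 kcal/mol; the calculation in the conductor-like model of acetonitrile gives 10.5 kcal/mol, a distance of 0.7 kcal/mol, inside the margin; had nothing been added, 1.8 kcal/mol would lie between the two.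

How often such an estimate holds was counted on some computed cases of the class; for further cases it may hold less often.

A basis as small as def2-SVP describes oxidised sulfur poorly. On the same geometries the more reliable ωB97M-V/def2-TZVP gives this step a gas-phase barrier of 19.7 kcal/mol.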